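`C[C@@H:3]1[CH:2]=[C:1](C(F)(F)F)[CH2:8][O:6][C:9]1=O`

The bonds that have to break are C3-C9 and C8-O6, in the reaction `C[C@@H:3]1[CH:2]=[C:1](C(F)(F)F)[CH2:8][O:6][C:9]1=O>>C/[CH:3]=[CH:2]\[C:1](C(F)(F)F)=[CH2:8].O=[C:9]=[O:6]`. As drawn, from left to right, this step is a retro-hetero-Diels-Alder loss of carbon dioxide from a 3,6-dihydro-2-pyranone to a diene. The reactant is a six-membered cyclic ester with one oxygen in its ring and one carbon-carbon double bond. In this ring C9 is the carbonyl carbon, bonded to the ring oxygen O6, to the carbonyl oxygen outside the ring and to C3. C3 carries a methyl group and one hydrogen and is the stereocentre of the molecule. C2 carries one hydrogen and is double-bonded to C1, which carries the trifluoromethyl group and is joined to the methylene carbon C8, the ring partner of O6. Two separate molecules stand on the product side. One is carbon dioxide, made up of C9, O6 and the former carbonyl oxygen, and in it O6-C9 rises to a double bond. The other is an open-chain diene built on the four carbons C3, C2, C1 and C8. In this diene C3-C2 rises to a double bond, C1-C8 rises to a double bond, and C2-C1 drops to a single bond. C8 is a methylene end, and the C3-C2 double bond is drawn with the methyl group and C1 cis to each other. The geometries come from B3LYP-D3(BJ)/def2-SVP and stay the same at both levels; the comparison is of electronic energies in the gas phase; reaction energies are differences between the separate, relaxed molecules of the two sides. This step's reaction energy is -1.0 kcal/mol at B3LYP/def2-SVP and 3.4 kcal/mol at B3LYP-D3(BJ)/def2-SVP: the reaction energy shifts by +4.4 kcal/mol; the two levels give the reaction energy opposite signs. Within the class, over 492 counted steps, the shift has a median of +4.3 kcal/mol, eight of ten from +3.6 kcal/mol to +5.9 kcal/mol; among those counted, this step lies inside that span. With a further step of this class in hand, the estimate of the reaction energy at B3LYP-D3(BJ)/def2-SVP is the value at B3LYP/def2-SVP plus 4.3 kcal/mol, allowing 1.6 kcal/mol, as far as that span reaches from the median; the margin is on the shift between the two levels alone, not on how accurate either level is. Worked on this step, -1.0 kcal/mol plus 4.3 kcal/mol makes 3.3 kcal/mol; at B3LYP-D3(BJ)/def2-SVP the calculation gives 3.4 kcal/mol; the two values lie 0.1 kcal/mol apart, inside the margin.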